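`O=S(=O)(c1ccccc1)[N:6]=[N+:4]=[N-:5].N#CC[CH:7]=[CH2:9]`

The ring in which the bonds change is the five-membered ring of the product, made of N6, N4, N5, C7 and C9, and the labelled reaction is `O=S(=O)(c1ccccc1)[N:6]=[N+:4]=[N-:5].N#CC[CH:7]=[CH2:9]>>N#CC[C@@H:7]1[N:5]=[N:4][N:6](S(=O)(=O)c2ccccc2)[CH2:9]1`. As drawn, from left to right, this step is a 1,3-dipolar cycloaddition of an azide to an alkene. On the left stand two separate molecules. The azide `[N-:5]=[N+:4]=[N:6]S(=O)(=O)c1ccccc1` is an open chain of three nitrogen atoms, N6, N4 and N5, with a phenylsulfonyl group bound through its sulfur atom to N6. As drawn, N4 carries a formal positive charge and N5, the terminal atom of the chain, a formal negative charge. The alkene `[CH2:9]=[CH:7]CC#N` has its double bond between C7 and C9. A cyanomethyl group sits on C7, and C9 is an unsubstituted methylene end. On the right stands one molecule, `N#CC[C@H:7]1[CH2:9][N:6](S(=O)(=O)c2ccccc2)[N:4]=[N:5]1`, whose ring holds three nitrogen atoms and two carbon atoms. Two bonds are new. N6-C9 forms, joining the nitrogen that bears the sulfonyl group to the methylene end. N5-C7 forms, joining the terminal nitrogen to the carbon that bears the cyanomethyl group. C9-C7 drops to a single bond, and N6-N4 drops to a single bond. The formal charges on N4 and N5 are gone from the drawing of the product. C9 is now a ring methylene, and C7 is a stereocentre, drawn with one defined configuration. The class is one in which two molecules become one; the two reaction energies told here are taken between the separate, relaxed molecules of the two sides, as the product side's energy less the reactant side's; the geometries, the harmonic frequencies and the energies all come from one level, B3LYP-D3(BJ)/def2-SVP in the gas phase; free energies are for ideal gases at 298.15 K, each species at 1 atm. This step has an electronic reaction energy of -29.3 kcal/mol; in free energy it stands at -10.8 kcal/mol: a correction of +18.5 kcal/mol. +15.5 kcal/mol is the entropy term by itself: two freely moving molecules have become one, which trades translation and rotation for vibration; beside the entropy term stands +3.0 kcal/mol of zero-point energy and thermal enthalpy. For the 22,021 computed steps of whatever class in which two molecules become one, the largest with 28 non-hydrogen atoms, the corrections centre on a median of +18.1 kcal/mol, with four in five between +16.1 kcal/mol and +19.7 kcal/mol; without a class to go by, the estimate is the electronic reaction energy plus 18.1 kcal/mol, give or take 2.0 kcal/mol. The margin is too narrow for some kinds of joining, though, whose correction is only about 15 kcal/mol. Set apart as this class, 636 counted steps show a median correction of +17.5 kcal/mol, with +16.6 kcal/mol to +18.5 kcal/mol for four in five; this step lies at the upper end of that range. The reaction energy in free energy of a further step of this class is estimated by its electronic reaction energy plus 17.5 kcal/mol, the margin being 1.0 kcal/mol (how far that range reaches from its median); such a margin covers the correction alone and says nothing of how accurate either reaction energy is. For this step the coarser estimate is -11.2 kcal/mol, the computed value -10.8 kcal/mol: 0.4 kcal/mol away, inside the coarser rule's margin of 2.0 kcal/mol. With the class's median instead, -29.3 kcal/mol plus 17.5 kcal/mol makes -11.8 kcal/mol, 1.0 kcal/mol away from the computed -10.8 kcal/mol, inside the class's margin of 1.0 kcal/mol; here the coarser rule comes nearer.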